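We put the step on the board and look at it for a while: `[Cl:8][C:6][Cl:4].CC(C)(c1ccc(C#N)cc1)[C:7]#[CH:1]>>CC(C)(c1ccc(C#N)cc1)[C:7]1=[CH:1][C@:6]1([Cl:8])[Cl:4]`. The forecaster thought of the empty orbital on C6 approaching the triple bond sideways. The step drawn here, read from left to right, is an addition of a singlet carbene to an alkyne (a cyclopropene forms). Partner A is `[Cl:8][C:6][Cl:4]`, which bears Cl4, C6 and Cl8, and partner B is `[CH:1]#[C:7]C(C)(C)c1ccc(C#N)cc1`, which bears C1 and C7. Two bonds form, C6-C1 and C6-C7. The product carries a three-membered ring with a double bond in it and two chlorines on its saturated carbon. C1 carries a hydrogen, and C7 carries a quaternary carbon with two methyl groups and an aryl ring bearing a cyano group.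

The forecaster reasoned that the chlorine lone pairs should stabilise the carbene and make it less reactive than bare methylene. It reasoned that an alkyne should be a poorer partner than an alkene, which should raise the barrier a little further. The forecaster concluded that a real barrier should remain above the complex of the two partners. The forecaster argued that the carbene should make its shorter contact with the open terminal carbon C1, and that the bond to the substituted carbon C7 should stay clearly longer. The forecaster inferred that both forming bonds should still be long at the saddle point, and that the alkyne should be little disturbed. An early transition state would then be the natural conclusion.

Now we turn to the calculation and begin with geometry. What is the distance from the carbene carbon to the terminal carbon? The optimised structure has C6-C1 at 2.61 Å at the transition state. The forecast of 2.20 Å for C6-C1 is 0.41 Å shorter than the calculated value. And the distance to the substituted carbon? Here the structure has C6-C7 at 2.16 Å. On this second contact, the forecast of 2.60 Å for C6-C7 is 0.44 Å longer than the calculated value. For scale, we write beside them the finished ring, with C6-C1 at 1.46 Å at the product end of the path and C6-C7 at 1.46 Å.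

How far have the bonds come at the saddle point? We need one definition for that question. By bond order is meant the Wiberg bond order in the IAO basis, by charge the IAO charge, at B3LYP-D3(BJ)/def2-SVP. In those terms the calculation has a bond order of 0.26 for C6-C1 at the transition state and a bond order of 0.28 for C6-C7. On the board we also note a bond order of 2.58 for C1-C7. On average the two forming bonds stand at 25% of their change in bond order. The blind forecast that the transition state would be early holds: this is an early transition state.

Next we look at the frontier orbitals of the two partners. The gap from the HOMO of partner B to the LUMO of partner A at B3LYP-D3(BJ)/def2-SVP, 3.8 eV, is smaller than the gap from the HOMO of partner A to the LUMO of partner B at B3LYP-D3(BJ)/def2-SVP, 5.5 eV. How much charge has moved by the saddle point? We write down that partner B has given up 0.13 e of charge at the transition state, and that partner A has taken up 0.13 e of charge at the transition state.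

Energies come next, so we fix our terms. The level is ωB97M-V/def2-TZVP//B3LYP-D3(BJ)/def2-SVP in the gas phase and the energies are given in free energy (harmonic, 1 M), unless something else is named; a barrier is counted from the complex of the two partners. We start with what each partner pays to take its shape at the saddle point. The electronic distortion energy of partner B at B3LYP-D3(BJ)/def2-SVP in the gas phase, 3.0 kcal/mol, is larger than that of partner A, 0.3 kcal/mol. Beside it we write an electronic interaction energy of -6.9 kcal/mol between the two distorted partners at the transition state at B3LYP-D3(BJ)/def2-SVP in the gas phase.

Two numbers remain on our list. Across the whole step the calculation has a reaction energy of -57.5 kcal/mol in free energy (harmonic, 1 M) between the minima at the two ends of the path at ωB97M-V/def2-TZVP//B3LYP-D3(BJ)/def2-SVP in the gas phase. The climb comes out as a barrier of 8.7 kcal/mol in free energy (harmonic, 1 M) above the complex of the two partners at ωB97M-V/def2-TZVP//B3LYP-D3(BJ)/def2-SVP in the gas phase. The blind forecast of 12.0 kcal/mol for the barrier in free energy (harmonic, 1 M) above the complex of the two partners at ωB97M-V/def2-TZVP//B3LYP-D3(BJ)/def2-SVP in the gas phase lies 3.3 kcal/mol over the calculated value.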